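`[cH:11]1[cH:7][cH:8][n:2][n:3][cH:5]1.CS/[CH:4]=[CH:9]/C`

You see a methylthio group on C4 and a methyl group on C9, while C5 and C8 each carry one hydrogen and stand next to a ring nitrogen, in this reaction: `[cH:11]1[cH:7][cH:8][n:2][n:3][cH:5]1.CS/[CH:4]=[CH:9]/C>>CS[C@@H:4]1[C@@H:5]2[CH:11]=[CH:7][C@@H:8]([N:2]=[N:3]2)[C@H:9]1C`. As drawn, from left to right, this step is a Diels-Alder reaction of an azine with an alkene. What is the azine here? It is pyridazine, a six-membered ring in which N2 and N3 are neighbours, with C5 bonded to N3 and C8 bonded to N2. And the alkene? It is `C/[CH:9]=[CH:4]/SC`, with the methylthio group and the methyl group trans across C4-C9 as drawn. What stands on the product side? One molecule, `CS[C@H:4]1[C@H:9](C)[C@H:8]2[CH:7]=[CH:11][C@@H:5]1[N:3]=[N:2]2`, a bicycle in which C5 and C8 are the bridgeheads, joined by three bridges: C11-C7, N2-N3 and C4-C9. Which bonds are new? C5-C4 forms, tying the carbon with the methylthio group to the ring carbon beside N3, and C8-C9 forms, tying the carbon with the methyl group to the ring carbon beside N2. Which are gone? No link between two atoms is lost; the remaining changes are changes of bond order. N2-N3 rises to a double bond, and C11-C7 rises to a double bond. C8-N2, N3-C5, C7-C8 and C11-C5 each drop to a single bond, and C4-C9 drops to a single bond. All energies are electronic energies in the gas phase; one set of geometries, optimised at B3LYP-D3(BJ)/def2-SVP, serves both levels; reaction energies are differences between the separate, relaxed molecules of the two sides. For this step the calculation gives a reaction energy of -6.0 kcal/mol at B3LYP-D3(BJ)/def2-SVP and of -0.4 kcal/mol at B3LYP-D3(BJ)/def2-TZVP; the shift is +5.6 kcal/mol. Within the class, over 586 counted steps, the median shift is +6.0 kcal/mol, with eight of ten between +5.1 kcal/mol and +7.5 kcal/mol; among those counted, this step lies inside that span. As to a further step of the class, add 6.0 kcal/mol to its reaction energy at B3LYP-D3(BJ)/def2-SVP to estimate the one at B3LYP-D3(BJ)/def2-TZVP, give or take 1.5 kcal/mol (how far that span reaches from its median); the margin tells how well the one level can stand in for the other in this class, not how accurate either is. Applied to this step, the rule turns -6.0 kcal/mol into 0.0 kcal/mol (plus 6.0 kcal/mol); at B3LYP-D3(BJ)/def2-TZVP the calculation gives -0.4 kcal/mol, a gap of 0.4 kcal/mol, inside the margin. For steps of this kind the more reliable ωB97M-V/def2-TZVP puts the reaction energy about 10 kcal/mol lower than B3LYP-D3(BJ)/def2-TZVP does, which would make it about -10 kcal/mol for this step.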